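Let us put the reaction on the board and read it slowly: `c1ccc(O[C:7]([CH:2]=[C:5]=[O:1])=[O:9])cc1.C=C[CH:10]=[O:8]>>C=C[C@@H:10]1[O:9][C:7](Oc2ccccc2)=[CH:2][C:5](=[O:1])[O:8]1`.

The forecaster reasoned that the ketene carbon C5 should be strongly electrophilic and that O8 should be the natural nucleophile toward it.

The step drawn here, read from left to right, is a [4+2] cycloaddition of an alpha-oxoketene with a carbonyl compound to a 1,3-dioxin-4-one.

Partner A is `[O:1]=[C:5]=[CH:2][C:7](=[O:9])Oc1ccccc1`, which bears O1, C2, C5, C7 and O9, and partner B is `C=C[CH:10]=[O:8]`, which bears O8 and C10. We go along partner A atom by atom. C7 carries the phenoxy group through its oxygen and holds O9 by a double bond. C2 stands between C7 and C5, and C5 holds O1 by a double bond. In partner B, C10 carries the vinyl group and holds O8 by a double bond. The product drawn on the right has a six-membered ring. Two bonds form, O9-C10 and C5-O8. C7-C2 rises to a double bond, O9-C7 and C2-C5 each drop to a single bond, and C10-O8 drops to a single bond as well. The vinyl group stays on C10 and the phenoxy group stays on C7.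

Back to the forecaster's line of thought. The forecaster pictured O8 approaching C5 in the plane of partner A, and it reasoned that the ring would close through O9 adding to C10. The forecaster argued that lone pairs and orthogonal pi systems would make these bonds, and it thought that an orbital-symmetry penalty would be avoided. The forecaster assumed that the vinyl group would reduce the nucleophilicity of O8 and would raise the barrier, but the premise about O8 is probably mistaken, since a conjugated vinyl group donates pi density to the carbonyl oxygen. A figure for the barrier was guessed from these points, along with a length for each forming bond. The forecaster expected an early transition state, with C5-O8 the further advanced of the two and O9-C10 still long.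

Now we turn to the calculation. Its saddle point has a single imaginary frequency of 208i cm-1. Height comes next on the board. Energies are given in electronic energy at ωB97M-V/def2-TZVP//B3LYP-D3(BJ)/def2-SVP in the gas phase, unless something else is named, and a barrier is counted from the separated molecules. For this step the calculation gives a barrier of 5.2 kcal/mol in electronic energy above the separated molecules at ωB97M-V/def2-TZVP//B3LYP-D3(BJ)/def2-SVP in the gas phase. The blind forecast of 11.0 kcal/mol for the barrier in electronic energy above the separated molecules at ωB97M-V/def2-TZVP//B3LYP-D3(BJ)/def2-SVP in the gas phase lies 5.8 kcal/mol over the calculated value. For the whole step we write down a reaction energy in electronic energy between the separate, relaxed molecules of the two sides at ωB97M-V/def2-TZVP//B3LYP-D3(BJ)/def2-SVP in the gas phase that comes to -16.6 kcal/mol.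

What does reaching the saddle point cost each partner? The electronic distortion energy of partner A at B3LYP-D3(BJ)/def2-SVP in the gas phase, 20.5 kcal/mol, is larger than that of partner B, 2.9 kcal/mol. The same analysis brings an electronic interaction energy of -22.6 kcal/mol between the two distorted partners at the transition state at B3LYP-D3(BJ)/def2-SVP in the gas phase.

We come to the two forming bonds themselves. The optimised structure has an O9-C10 distance of 2.19 Å at the transition state. The forecast of 2.35 Å for O9-C10 is 0.16 Å longer than the calculated value. The other forming bond has a C5-O8 distance of 1.79 Å. The forecast of 1.80 Å for C5-O8 is 0.01 Å longer than the calculated value and counts as a hit. For scale we draw in an O9-C10 distance of 1.44 Å at the product end of the path and a C5-O8 distance of 1.40 Å.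

Lengths are one ruler, and we have a second one. By bond order is meant the Wiberg bond order in the IAO basis, by charge the IAO charge, at B3LYP-D3(BJ)/def2-SVP. The saddle point carries C5-O8 with a bond order of 0.42 at the transition state and O9-C10 with a bond order of 0.17. Inside partner A the board gets C7-C2 with a bond order of 1.20, O9-C7 with a bond order of 1.57 and C2-C5 with a bond order of 1.41. Charge has moved between the molecules as well. Partner B has given up 0.21 e of charge at the transition state, and partner A has taken up 0.21 e of charge at the transition state. The motion across the saddle deserves a line of its own. Of the stretching of the two forming bonds in the imaginary mode, C5-O8 makes up 69%. We write the progress of each bond beside its label. C5-O8 has covered 44% of the way to its product bond order at the transition state, and O9-C10 has covered 18% of the way to its product bond order. Over the pair, the two forming bonds have made 31% of their change in bond order on average.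

Where on the path does all this put the saddle point? The blind forecast that the transition state would be early holds: this is an early transition state.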